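`C[Si](C)(C)[N:2]=[N+:9]=[N-:7].C[C:5](C)=[CH2:4]>>C[Si](C)(C)[N:2]1[N:9]=[N:7][CH2:4][C:5]1(C)C`

`C[Si](C)(C)[N:2]=[N+:9]=[N-:7].CC(=O)[C:5](C)=[CH2:4]>>CC(=O)[C@:5]1(C)[N:2]([Si](C)(C)C)[N:9]=[N:7][CH2:4]1`

The two reactions drawn here belong to one class: read from left to right, each is a 1,3-dipolar cycloaddition of an azide to an alkene.

One group separates the two drawings: the alkene carries a methyl group on C5 in the methyl member and an acetyl group on C5 in the acetyl member. Beside that group, C5 has a methyl group in both members, and C4, the other end of the double bond, is a plain methylene end. The azide partner is the same in both: trimethylsilyl azide, a chain of three nitrogens with silicon on N2, N9 in the middle and N7 at the free end. In both members two bonds form, N2-C5 and N7-C4, and no drawn bond breaks. C5-C4 drops to a single bond, and N2-N9 drops to a single bond. The varied group sits on an atom that gains a bond, and none of its own atoms forms one. The acetyl group is joined to C5 through its carbonyl carbon. Each product is a five-membered ring of N2, N9, N7, C4 and C5, with a double bond between N9 and N7 and the trimethylsilyl group on N2. C5 ends up with two methyl groups in the methyl member's product, and with one methyl and one acetyl group in the acetyl member's.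

At 1.0 kcal/mol or less a gap counts as too close to call; every barrier below is an electronic energy in the gas phase; for either member a barrier is the height above the separated molecules; one set of geometries, from B3LYP-D3(BJ)/def2-SVP, serves both levels.

The methyl member comes to a barrier of 27.1 kcal/mol at B3LYP/def2-SVP, the acetyl member to one of 23.4 kcal/mol; the acetyl member's is the lower by 3.7 kcal/mol.

The barriers at B3LYP-D3(BJ)/def2-SVP are 18.0 kcal/mol for the methyl member and 12.0 kcal/mol for the acetyl member: the acetyl member has the lower barrier, by 6.0 kcal/mol.

The change from B3LYP/def2-SVP to B3LYP-D3(BJ)/def2-SVP moves the methyl member's barrier by -9.1 kcal/mol and the acetyl member's by -11.4 kcal/mol: the gap (the acetyl member's barrier less the methyl member's) goes from -3.7 kcal/mol to -6.0 kcal/mol and so moves by 2.3 kcal/mol.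

For the 490 pairs counted in this class, which 505 reactions make up, by size, the median move is 7.5 kcal/mol for a barrier and 0.6 kcal/mol for a gap, and eight gaps of ten move by 1.3 kcal/mol or less; among the 267 pairs with a called gap at B3LYP/def2-SVP the order is the same at B3LYP-D3(BJ)/def2-SVP for 218, the other way round for 1 and too close to call for 48; this pair is one of those counted.

If a further pair of this class is in question, the gap at B3LYP/def2-SVP carries over to B3LYP-D3(BJ)/def2-SVP as it is, within 1.3 kcal/mol in eight cases of ten; a barrier by itself moves by 7.5 kcal/mol in the median, at least twice as far as a gap (0.6 kcal/mol); the 1.3 kcal/mol comes from the spread of the gaps' moves and says nothing of the error of either level.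

This pair's gap moves by 2.3 kcal/mol, beyond the allowance of 1.3 kcal/mol; the pair's order holds: the acetyl member has the lower barrier at B3LYP/def2-SVP and at B3LYP-D3(BJ)/def2-SVP.

How often such an estimate holds was counted on some computed cases of the class; for further cases it may hold less often.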